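Question: which bonds have to be made and broken in `C[O:4][C@:5]1(CC2CCC2)[N:1]=[N:9]1>>C[O:4][C:5]CC1CCC1.[N:1]#[N:9]`, and what sits at the reacting atoms on each side?

The step drawn here, read from left to right, is a loss of dinitrogen from a diazirine to a carbene.

Two bonds have to break, C5-N1 and C5-N9, and no bond joins a pair of atoms that was unbonded in the reactant. N1-N9 links the same two atoms on both sides: drawn double in the ring of the reactant, it rises to a triple bond in the product. The reactant, `C[O:4][C:5]1(CC2CCC2)[N:1]=[N:9]1`, holds a three-membered ring of C5, N1 and N9. C5 is the ring carbon and has four bonds: to N1, to N9, to O4 and to a methylene carbon. O4 is the oxygen of a methoxy group. The methylene carbon links C5 to a cyclobutane ring of four carbons. Neither N1 nor N9 carries a substituent in the reactant. One product, `C[O:4][C:5]CC1CCC1`, is the carbene: C5 has two bonds left, to O4 and to the methylene carbon, and bears no hydrogen and no formal charge. The other product, `[N:1]#[N:9]`, is dinitrogen, a separate molecule made of N1 and N9 alone.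

Only the level of the energy changes: the geometries are those of B3LYP-D3(BJ)/def2-SVP; all energies are electronic energies in the gas phase; reaction energies are differences between the separate, relaxed molecules of the two sides.

This step's reaction energy reads 0.8 kcal/mol at M06-2X/def2-TZVP and -1.8 kcal/mol at ωB97M-V/def2-TZVP: the reaction energy shifts by -2.6 kcal/mol; the two levels give the reaction energy opposite signs.

For this class (107 counted steps), the shift has its median at -2.6 kcal/mol; -2.9 kcal/mol to -1.8 kcal/mol holds eight of ten; this step is among those counted and lies inside that span.

For a further step of this class, its reaction energy at M06-2X/def2-TZVP less 2.6 kcal/mol stands for the one at ωB97M-V/def2-TZVP; the margin is 0.8 kcal/mol, as far as that span reaches from the median; what the margin covers is the shift's spread among the counted steps, not the error of either level.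

Worked on this step, 0.8 kcal/mol less 2.6 kcal/mol makes -1.8 kcal/mol: the value at ωB97M-V/def2-TZVP, to the tenth.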